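On seeing `COC(=O)[C:3]1=[CH:5][C@H:6]2C[C@@H](OC(C)=O)[C@@H:9]1[O:7][C:4]2=O>>COC(=O)[C:3]1=[CH:9][C@H](OC(C)=O)C[CH:6]=[CH:5]1.O=[C:4]=[O:7]`, the forecaster thought of the bridge of C4 and O7 as the part that would leave. In the reactant, C3 carries the ester group and is doubly bonded to C5. C6 and C9 are the two bridgeheads of a six-membered carbocycle that also holds a methylene and the acetate-bearing carbon, and the lactone bridge runs from C6 through the carbonyl carbon C4 and O7 back to C9. Two bonds break, C6-C4 and C9-O7. On the product side, O7-C4 rises to a double bond, C6-C5 and C3-C9 each rise to a double bond, and C5-C3 drops to a single bond. The four carbons C9, C3, C5 and C6 end up as one conjugated diene, with the ester group still on C3. The products are the six-membered ring `COC(=O)C1=C[C@H](OC(C)=O)CC=C1` and carbon dioxide, `O=C=O`.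

The step drawn here, read from left to right, is a retro-Diels-Alder loss of carbon dioxide from the bicyclic adduct of a 2-pyrone and an alkene.

The forecaster reasoned that releasing a gas would ease the free energy barrier. It argued that breaking two bonds together should still demand real activation. The forecaster judged the carbon-oxygen bond to be the weaker of the two. It expected that bond to be stretched further at the transition state than the carbon-carbon bond. Both distances would lie between bonded and separated, and the forecaster concluded that the transition state should be central.

The questions for the calculation are the geometry of the saddle point, the state of the bonds there and the height of the climb. The optimised saddle point has a single imaginary frequency of 542i cm-1. On the carbon-carbon side, the path runs from C6-C4 at 1.53 Å at the reactant end of the path to C6-C4 at 1.83 Å at the transition state. The forecast of 2.10 Å for C6-C4 is 0.27 Å longer than the calculated value. On the carbon-oxygen side, it runs from C9-O7 at 1.44 Å at the reactant end of the path to C9-O7 at 2.13 Å at the transition state. The forecast of 2.30 Å for C9-O7 is 0.17 Å longer than the calculated value. In the motion across the saddle, C6-C4 makes up 70% of the stretching of the two breaking bonds in the imaginary mode, and C9-O7 makes up 30% of the stretching of the two breaking bonds in the imaginary mode.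

Turning to the bonding, the bond orders are of Wiberg's kind, in the IAO basis and the charges are IAO charges, at B3LYP-D3(BJ)/def2-SVP. The two breaking bonds appear as C6-C4 with a bond order of 0.54 at the transition state and C9-O7 with a bond order of 0.29. Around the ring, the computed structure has C6-C5 with a bond order of 1.32 and C3-C9 with a bond order of 1.40. The remaining ring bond on the list appears as C5-C3 with a bond order of 1.36. In the departing bridge stands O7-C4 with a bond order of 1.51. On that bridge, the oxygen carries a charge of -0.33 e on O7 at the reactant end of the path and a charge of -0.42 e on O7 at the transition state. The carbon beside it carries a charge of 0.51 e on C4 at the reactant end of the path and a charge of 0.54 e on C4 at the transition state. As for progress along the path, C6-C4 has made 42% of its change in bond order, and C9-O7 has made 68% of its change in bond order. On average the two breaking bonds stand at 55% of their change in bond order, and the same structure has a synchronicity of 0.76 at the transition state. The blind forecast that the transition state would be central holds: the transition state is central. The path has a single stage, and C9-O7 is further along than C6-C4 at the transition state.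

The energies remain. Energies are given in free energy (harmonic, 1 M) at ωB97M-V/def2-TZVP//B3LYP-D3(BJ)/def2-SVP in the gas phase, unless something else is named, and a barrier is counted from the minimum at the reactant end of the path. Across the whole step, the calculation arrives at a reaction energy of -13.2 kcal/mol in free energy (harmonic, 1 M) between the minima at the two ends of the path at ωB97M-V/def2-TZVP//B3LYP-D3(BJ)/def2-SVP in the gas phase. For a polar continuum, going from the gas phase to the SMD (solvation model based on density) continuum model of acetonitrile at B3LYP-D3(BJ)/def2-SVP, in electronic energy, moves the barrier, counted from the reactant at its lowest located minimum, by 0.4 kcal/mol, which counts as about the same. For a nonpolar one, going from the gas phase to the SMD (solvation model based on density) continuum model of toluene at B3LYP-D3(BJ)/def2-SVP, in electronic energy, moves the barrier, counted from the reactant at its lowest located minimum, by 0.4 kcal/mol, which counts as about the same. For the height of the step itself, on the geometries optimised at B3LYP-D3(BJ)/def2-SVP, the saddle point's and those of the minima on both sides, the barrier in free energy (harmonic, 1 M) above the minimum at the reactant end of the path in the gas phase comes to 29.8 kcal/mol at B3LYP-D3(BJ)/def2-SVP, 35.9 kcal/mol at M06-2X/6-311+G(d,p), 36.2 kcal/mol at M06-2X/def2-TZVP, 34.1 kcal/mol at ωB97X-D/def2-TZVP and 35.8 kcal/mol at ωB97M-V/def2-TZVP. The blind forecast of 28.0 kcal/mol for the barrier in free energy (harmonic, 1 M) above the minimum at the reactant end of the path at ωB97M-V/def2-TZVP//B3LYP-D3(BJ)/def2-SVP in the gas phase lies 7.8 kcal/mol under the calculated value.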